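The forecaster had the drawn structures, the list of bonds that change, the level and the medium, and no number of the calculation. That is about what a chemist has when a new reaction is pencilled on a page. Partner A is `[CH2:1]=[C:3](C)N`, which bears C1 and C3, and partner B is `[O:7]=[CH:8]O`, which bears O7 and C8. C1 is the methylene end of the carbon-carbon double bond and C3 is its other end, carrying a methyl group and an amino group. C8 is the carbon of the acid, with a hydrogen and a hydroxyl group on it, and O7 is its doubly bonded oxygen. Two bonds form, C1-C8 and C3-O7. C3-C1 drops to a single bond and C8-O7 drops to a single bond, and the product is a four-membered ring holding C1, C8, O7 and C3, with the amino and methyl groups still on C3 and the hydroxyl group still on C8. For everything said below on bonds, bond orders are Wiberg bond orders in the IAO basis, at B3LYP-D3(BJ)/def2-SVP.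

The forecaster reasoned that the amino group on C3 would push electron density onto C1. It expected C3 to be left able to carry positive charge. The forecaster thought that C8 would be the electrophilic end of the acid and that O7 would end up as the nucleophilic oxygen. The forecaster inferred that C1 would attack C8 first and that C3-O7 would close behind it. It expected C1-C8 to be the tighter contact at the transition state, with C3-O7 still lagging noticeably. The forecaster argued that a four-centre addition of this kind should be orbitally disfavoured. It judged that the separated charges would be affordable, but it thought the four-centre geometry and the four-membered ring would still keep the barrier up. It also assumed that the carbonyl of an acid would be a weaker electrophile than that of an aldehyde. It pictured one forming bond as a good way along and the other as trailing, and it concluded that the transition state would be central.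

The calculation finds a saddle point with a single imaginary frequency of 664i cm-1, and the reacting atoms form a ring of four atoms there. The optimised structure has C1-C8 at 1.65 Å at the transition state. The forecast of 2.05 Å for C1-C8 was 0.40 Å too long. The path ends with C1-C8 at 1.53 Å at the product end of the path. Across the ring, the saddle point has C3-O7 at 2.33 Å at the transition state. The forecast of 2.40 Å for C3-O7 was 0.07 Å too long, which counts as a hit. The path ends for this bond with C3-O7 at 1.48 Å at the product end of the path.

How far has each bond come at the saddle point? The two new bonds stand with C1-C8 with a bond order of 0.78 at the transition state and C3-O7 with a bond order of 0.11. The two old double bonds stand with C3-C1 with a bond order of 1.06 and C8-O7 with a bond order of 1.30. C1-C8 has made 79% of its change in bond order, and C3-O7 has made 12% of its change in bond order. On average the two forming bonds stand at 46% of their change in bond order. Alongside these stands a synchronicity of 0.27 at the transition state. As for the look of the transition state, the blind forecast that the transition state would be central holds: this is a central transition state. Along the path C1-C8 changes before C3-O7. Along the path the bonds change in one stage. Of the stretching of the two forming bonds in the imaginary mode, C1-C8 makes up 36%, and of the stretching of the two forming bonds in the imaginary mode, C3-O7 makes up 64%.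

The orbitals of the two partners come next. Partner A has the HOMO of partner A at -5.5 eV at B3LYP-D3(BJ)/def2-SVP and the LUMO of partner A at 1.0 eV at B3LYP-D3(BJ)/def2-SVP. Partner B has the HOMO of partner B at -7.9 eV at B3LYP-D3(BJ)/def2-SVP and the LUMO of partner B at -0.1 eV at B3LYP-D3(BJ)/def2-SVP. The gap from the HOMO of partner A to the LUMO of partner B at B3LYP-D3(BJ)/def2-SVP, 5.4 eV, is smaller than the gap from the HOMO of partner B to the LUMO of partner A at B3LYP-D3(BJ)/def2-SVP, 8.9 eV.

That leaves the cost of the step. The level is M06-2X/def2-TZVP//B3LYP-D3(BJ)/def2-SVP in the gas phase and the energies are given in electronic energy, unless something else is named; a barrier is counted from the separated molecules. The split by partner comes next. The electronic distortion energy of partner A at B3LYP-D3(BJ)/def2-SVP in the gas phase, 20.8 kcal/mol, is smaller than that of partner B, 39.7 kcal/mol. The 20.8 kcal/mol of electronic energy to distort partner A, the 39.7 kcal/mol of electronic energy to distort partner B and the electronic interaction energy of -23.8 kcal/mol between them add up to the barrier of 36.7 kcal/mol in electronic energy above the separated molecules at B3LYP-D3(BJ)/def2-SVP in the gas phase. The reference figure for the climb is a barrier of 37.5 kcal/mol in electronic energy above the separated molecules at M06-2X/def2-TZVP//B3LYP-D3(BJ)/def2-SVP in the gas phase. The blind forecast of 33.0 kcal/mol for the barrier in electronic energy above the separated molecules at M06-2X/def2-TZVP//B3LYP-D3(BJ)/def2-SVP in the gas phase was 4.5 kcal/mol too low.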